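In `C/[C:8](C1OCCO1)=[S+:2]\[O-:3].O=C[CH:6]=[CH2:5]>>C[C@@:8]1(C2OCCO2)[S:2][O:3][C@H:6](C=O)[CH2:5]1` the bonds to be made are C8-C5 and O3-C6, and no bond has to be broken outright: C8-S2 and C5-C6 each drop to a single bond. As drawn, from left to right, this step is a 1,3-dipolar cycloaddition of a sulfine (a thiocarbonyl oxide) to an alkene. The sulfine `C/[C:8](C1OCCO1)=[S+:2]\[O-:3]` carries its three reacting atoms in a row: C8 is doubly bonded to S2, and S2 bears O3, with a formal positive charge on S2 and a formal negative charge on O3. C8 holds two further groups, a methyl group and a dioxolane ring attached through its acetal carbon, the carbon between the ring's two oxygens. As drawn, O3 lies on the same side of the C8-S2 double bond as the methyl group. The alkene `O=C[CH:6]=[CH2:5]` is acrolein: C5 is a methylene end, and C6 bears one hydrogen and the formyl group, whose carbon-oxygen double bond stands outside the bonds that change. The drawn pairing joins the carbon end of the sulfine, C8, to the methylene end C5, and the oxygen end, O3, to the formyl-bearing carbon C6. The transition state is endo, with the formyl group s-trans to the C5-C6 double bond, and at the saddle point the reacting atoms form a ring of five atoms. The product `C[C@:8]1(C2OCCO2)[CH2:5][C@@H:6](C=O)[O:3][S:2]1` is neutral and has a new saturated ring of C8, S2, O3, C6 and C5, in which sulfur and oxygen are neighbours. C8 is now a quaternary stereocentre bearing the methyl group, the dioxolane ring, S2 and C5; C6 is a second stereocentre bearing hydrogen, the formyl group, O3 and C5. Counted from the separated molecules: electronic energies, gas phase, geometries from B3LYP-D3(BJ)/def2-SVP throughout. At B3LYP-D3(BJ)/def2-SVP this step's barrier is 10.1 kcal/mol, at ωB97M-V/def2-TZVP 21.6 kcal/mol: a move by +11.5 kcal/mol. Eight of ten of the 423 steps of its class computed alike show a move between +10.7 kcal/mol and +12.6 kcal/mol, with a median of +11.7 kcal/mol: this step lies inside that span. A next step of this class computed alike: its barrier at B3LYP-D3(BJ)/def2-SVP plus the class's median, give or take 1.0 kcal/mol, is what to expect at ωB97M-V/def2-TZVP: it held in eight of ten or more of these steps. Held against this step: the sum, 21.8 kcal/mol, lies 0.2 kcal/mol from the barrier at ωB97M-V/def2-TZVP, 21.6 kcal/mol: inside the allowance.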